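`N#C[C:2]1=[C:9](C#N)[C@H:3]2[CH2:5][CH2:1][C@@H:6]1[CH:8]=[C:4]2Cl`

A: Look at the atoms next to the two bridgeheads. C3 is bonded to C9, which carries a cyano group, and to C4, which carries the chlorine. C6 is bonded to C2, which carries the second cyano group, and to C8, which carries a hydrogen. C3 and C6 are also joined through the two-carbon bridge of C5 and C1.

B: And the step as drawn?

A: The drawing is `N#C[C:2]1=[C:9](C#N)[C@H:3]2[CH2:5][CH2:1][C@@H:6]1[CH:8]=[C:4]2Cl>>N#C[c:2]1[c:9](C#N)[cH:3][c:4](Cl)[cH:8][cH:6]1.[CH2:5]=[CH2:1]`. The bonds C3-C5 and C6-C1 break, the bridge leaves as `C=C`, and the six ring carbons remain as `N#Cc1ccc(Cl)cc1C#N`. As drawn, from left to right, this step is a retro-Diels-Alder loss of an alkene from a bicyclooctadiene to an arene.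

B: What would one expect from these structures alone?

A: The forecaster reasoned that the forming arene ring should make this loss easier than a plain cycloreversion. Two sigma bonds would still have to stretch at once, and the forecaster thought that the gain from the ring would arrive toward the end.

B: And the two bonds against each other?

A: The forecaster reasoned that the chlorine next to C3 would press a little on C3-C5, and it expected that bond to run slightly ahead of C6-C1. The forecaster judged that the breaking bonds would have to lengthen before the gain from the ring could be felt, and it expected a transition state roughly midway. It expected a single stage with no intermediate.

B: Then follow the path. What scale do the numbers use?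

A: What follows is electronic energy at B3LYP-D3(BJ)/def2-SVP in the gas phase wherever nothing else is named, with each barrier counted from the minimum at the reactant end of the path. Bond orders are Wiberg bond orders in the IAO basis.

B: Take C3-C5 and C6-C1 near the start of the stretch. Where do they stand?

A: At 3% of the stretch of the path in which the bonds change the electronic energy at B3LYP-D3(BJ)/def2-SVP in the gas phase is 7.2 kcal/mol above the minimum at the reactant end of the path, with C3-C5 at 1.67 Å (bond order 0.90), C6-C1 at 1.71 Å (0.89).

B: Where does the transition state lie?

A: The transition state comes at 46% of the stretch of the path in which the bonds change. The blind forecast that the transition state would be central holds: the two breaking bonds have made 52% of their change in bond order at the transition state, on average: by that measure (under 40% early, over 60% late) it is central; where it lies on the way, in per cent of the stretch, is another measure.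

B: How high does the path climb?

A: The calculation gives a barrier in electronic energy above the minimum at the reactant end of the path at ωB97M-V/def2-TZVP//B3LYP-D3(BJ)/def2-SVP in the gas phase that comes to 36.8 kcal/mol. The path itself shows a barrier in electronic energy above the minimum at the reactant end of the path at B3LYP-D3(BJ)/def2-SVP in the gas phase that comes to 30.9 kcal/mol. The blind forecast of 34.0 kcal/mol for the barrier in electronic energy above the minimum at the reactant end of the path at B3LYP-D3(BJ)/def2-SVP in the gas phase was 3.1 kcal/mol too high.

B: Do C3-C5 and C6-C1 change one after the other?

A: The blind forecast that C3-C5 would change before C6-C1 along the path does not hold: along the path C6-C1 and C3-C5 change together. For the midpoints of the two bonds, C3-C5 is half changed at 45% of the stretch of the path in which the bonds change, and C6-C1 is half changed at 44% of that stretch. At the transition state itself, C6-C1 and C3-C5 are about equally far along at the transition state.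

B: How many stages does the path have?

A: On its shape, the blind forecast that the path would run in one stage holds: along the path the bonds change in one stage.

B: What do C3-C5 and C6-C1 show beyond the transition state?

A: At 51% of the stretch of the path in which the bonds change the electronic energy at B3LYP-D3(BJ)/def2-SVP in the gas phase is 30.6 kcal/mol above the minimum at the reactant end of the path, with C3-C5 at 2.14 Å (bond order 0.40), C6-C1 at 2.18 Å (0.38). The point at 51% of that stretch is not the path's end: its energy stands 30.8 kcal/mol above the minimum at the product end of the path. The calculation has a reaction energy of -0.2 kcal/mol in electronic energy between the minima at the two ends of the path at B3LYP-D3(BJ)/def2-SVP in the gas phase. On the same geometries the more reliable ωB97M-V/def2-TZVP gives this step a reaction energy of +3.5 kcal/mol. In electronic energy the step is therefore uphill, not downhill.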